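`C[C:4](O)=[O:6].N=[C:9]=[NH:3]`

A methyl group and a hydroxyl group sit on C4, the carbonyl carbon of acetic acid, and in carbodiimide the central carbon C9 stands between two nitrogens, N3 and a second one, each bearing one hydrogen: `C[C:4](O)=[O:6].N=[C:9]=[NH:3]>>[H]/N=[C:9]1\[O:6][C:4](C)(O)[NH:3]1`. What changes in this step is this: a carbon-nitrogen bond forms, a carbon-oxygen bond forms, a carbon-nitrogen double bond becomes a single bond and a carbon-oxygen double bond becomes a single bond; the class of this step holds steps that start from two molecules, taken from a public data set and computed anew, that share one pattern of such changes with it. In the steps of one class the same bonds change and the same ones share an atom; the members have at most 9 non-hydrogen atoms. The acid's part in the step is its carbonyl group, the double bond C4-O6, with nothing else on O6. The part of carbodiimide is one of its two double bonds, N3-C9, and the second double bond on C9 runs to the other nitrogen. The new bonds link these two double bonds crosswise. C4-N3 forms between the carbonyl carbon and the nitrogen, and O6-C9 forms between the carbonyl oxygen and the central carbon. C4-O6 drops to a single bond, and N3-C9 drops to a single bond. New in the product is a four-membered ring of C4, O6, C9 and N3. C4 now bears four single bonds: to the methyl group, the hydroxyl group, O6 and N3. N3 bears its hydrogen between the two ring carbons, O6 links the same two carbons with no hydrogen on it, and C9 bears a double bond to the nitrogen outside the ring. Measured from the separated molecules, the two barriers share one level, B3LYP-D3(BJ)/def2-SVP in the gas phase, which also gave geometries and harmonic frequencies; in this class two molecules meet at the saddle point. No vibration is ever at rest; what all of them keep at absolute zero is the zero-point energy, and its change enters the barrier. This step's barrier is 40.3 kcal/mol in electronic energy and 41.6 kcal/mol with zero-point energy: a correction of +1.3 kcal/mol. Over 46 counted steps of the class: a median correction of +1.6 kcal/mol, +0.9 kcal/mol to +2.3 kcal/mol for four in five; this step's correction lies inside that range. An estimate for a further step of the class: its electronic barrier and 1.6 kcal/mol on top, give or take 0.7 kcal/mol; at least four counted steps in five bear that out. 40.3 kcal/mol plus 1.6 kcal/mol makes 41.9 kcal/mol; computed: 41.6 kcal/mol; the gap, 0.3 kcal/mol, lies inside the margin.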